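The question is how high the barrier of the step `O=[N+](c1sc(nc1)Sc1nn[c:1](n1C1CCCCC1)[O-:2])[O-].[CH3:6][Cl:4]>>C1CC(n2[c:1](nnc2Sc2ncc(s2)[N+](=O)[O-])[O:2][CH3:6])CCC1.[Cl-:4]` is and how long the two changing bonds are at the transition state.

The forecaster pictured O2 attacking C6 from the side opposite Cl4. The drawing shows a displacement of halide from an alkyl halide by an aryloxide. In the substrate, O2 is bonded to C1 of a five-membered ring and bears the formal negative charge. The chloromethane supplies C6 and Cl4. As drawn, O2-C6 forms and C6-Cl4 breaks, and in the products O2 carries the methyl group and Cl4 is chloride.

The forecaster judged this anion a poor nucleophile. The forecaster reasoned that its charge would be spread from O2 over the ring nitrogens. The forecaster argued that the sulfur bridge would withdraw density and that the nitro group would help the molecule hold negative charge. The forecaster expected a neutral ether and a lone chloride to leave the step close to neutral in energy. A stabilised anion displacing chloride should therefore meet a barrier above that of a simple phenoxide. The forecaster expected a weak nucleophile and a small driving force to stretch C6-Cl4 past its normal length. The forecaster expected O2-C6 to be longer than in the product ether.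

Next comes the height of the step. Gas-phase electronic energy is meant, counted from the two partners' complex, save where noted. The neural network potential OrbMol v2 gave both geometries and energies. This step has a 19.9 kcal/mol barrier. The blind guess of 23.0 kcal/mol for the barrier ended up 3.1 kcal/mol too high. One starting conformer lies behind the barrier.

Now the bonds themselves. Bond orders (Wiberg) and charges are those of GFN2-xTB. The optimised saddle point shows O2-C6 with a bond order of 0.52 in the transition structure and C6-Cl4 with a bond order of 0.34. The bond from the ring to the same oxygen appears as C1-O2 with a bond order of 1.29. Between the two partners, the substrate has given up charge at the transition state, and the chloromethane has taken up charge at the saddle point.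

The distances complete the picture, beginning with the forming bond. The product has O2-C6 measuring 1.42 Å in the path's last minimum. The saddle point has O2-C6 of length 1.87 Å at the transition state. The guess of 1.92 Å for O2-C6 lay 0.05 Å too long.

For the breaking bond, the reactant shows C6-Cl4 measuring 1.81 Å in the path's first minimum. The saddle point has C6-Cl4 at 2.40 Å at the saddle point. The forecast of 2.18 Å for C6-Cl4 proved 0.22 Å too short. The potential mimics ωB97M-V in def2-TZVPD.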